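Which bonds have to be made and broken in `N#Cc1ccc[c:5]([S@+:9]([CH2-:7])[CH2:1][CH3:2])c1>>N#Cc1ccc[c:5]([S:9][CH3:7])c1.[CH2:1]=[CH2:2]`?

H2-C7 has to form, while H2-C2 and C1-S9 have to break. The step drawn here, read from left to right, is an alpha',beta elimination of a free sulfonium ylide over five centres, the ylide carbon taking the beta hydrogen, giving an alkene and a sulfide.

The reactant `[CH2-:7][S@+:9]([CH2:1][CH3:2])[c:5]1cccc(C#N)c1` carries two formal charges and is neutral overall: S9 bears the positive charge, and C7, the methylene carbon bonded to S9, bears the negative one. C7 has two hydrogens and no carbon neighbour. S9 holds two other carbon groups and is drawn with a defined configuration. One group is an ethyl group, attached through its methylene carbon C1. Its methyl carbon C2 bears three hydrogens, and H2 is one of them. The other group is a benzene ring, attached through C5, with a cyano group on the ring carbon meta to C5.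

In the sulfide `[CH3:7][S:9][c:5]1cccc(C#N)c1`, the new H2-C7 bond gives C7 a third hydrogen, making it a methyl group on S9. S9 is now neutral and has C7 and C5 as its two carbon neighbours. The second product is ethene, `[CH2:1]=[CH2:2]`, in which C2-C1 rises to a double bond and C1 and C2 each bear two hydrogens.

One level throughout, B3LYP-D3(BJ)/def2-SVP, geometries and harmonic frequencies included; 298.15 K, an ideal gas at 1 atm; in this class one molecule passes through the saddle point; each barrier is taken from the reactant at its lowest located minimum. To the electronic barrier are added the changes in zero-point energy and thermal enthalpy and the entropy term, which is minus the temperature times the change in entropy. For this step the calculation gives 12.6 kcal/mol in electronic energy and 10.8 kcal/mol in free energy: its correction is -1.8 kcal/mol. With 62 of the class's steps counted the median correction is -1.9 kcal/mol; four in five range from -2.4 kcal/mol to -1.3 kcal/mol; the step told here lies inside that range. The class's lesson for a further step: electronic barrier less 1.9 kcal/mol for the barrier in free energy; a margin of 0.6 kcal/mol covered at least four in five counted steps. For this step the median correction gives 10.7 kcal/mol, the computed barrier 10.8 kcal/mol: a gap of 0.1 kcal/mol, inside the margin. On the same geometries the more reliable ωB97M-V/def2-TZVP gives this step an electronic barrier of 20.8 kcal/mol.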